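Which bonds have to be made and broken in `C[C:4](=[O:1])[NH:9][CH:3]=O>>[H]/[N:9]=[C:4](\C)[O:1][CH:3]=O`?

O1-C3 has to be made and N9-C3 has to be broken. The steps classed with this one are steps that start from one molecule, taken from two public data sets and computed anew; they share one pattern of bonds with it: a carbon-oxygen bond forms, a carbon-nitrogen bond breaks, a carbon-nitrogen single bond becomes a double bond and a carbon-oxygen double bond becomes a single bond. The sorting looks at the changing bonds and at which of them share an atom, at nothing beyond in the molecule; the members hold up to 10 non-hydrogen atoms.

Start with the reactant as drawn. It is an open chain with one nitrogen, N9, in the middle, and N9 carries one hydrogen and two carbonyl carbons. One of them is C4, which bears a methyl group and the doubly bonded oxygen O1. The other is C3, the carbon of a formyl group, with its own hydrogen and a doubly bonded oxygen of its own. O1 and C3 belong to different carbonyl groups, three bonds apart through C4 and N9. N9-C3 breaks and O1-C3 forms, so the formyl group passes from nitrogen to oxygen. In the same step, C4-N9 rises to a double bond and C4-O1 drops to a single bond. At the saddle point, the reacting atoms O1, C3, N9 and C4 form a ring of four atoms. In the product, `[H]/[N:9]=[C:4](\C)[O:1][CH:3]=O`, O1 is a bridge between C4 and C3, and N9 bears a hydrogen as its one substituent beside C4.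

In this class one molecule passes through the saddle point; its barriers here are measured from the minimum at the reactant end of the path, at B3LYP-D3(BJ)/def2-SVP, gas phase, on that level's own geometries and harmonic frequencies. Vibrations keep half a quantum each even at absolute zero: the zero-point energy; its change on the way to the saddle point goes into the barrier. -1.5 kcal/mol: that is the correction of this step, whose barrier is 43.4 kcal/mol in electronic energy and 41.9 kcal/mol with zero-point energy. -2.5 kcal/mol is the median correction over 111 of the class's steps, and -2.8 kcal/mol to -1.6 kcal/mol holds four in five of them; the step told here lies over that range. An estimate for a further step of the class: its electronic barrier with 2.5 kcal/mol taken off, give or take 0.9 kcal/mol; at least four counted steps in five bear that out. Checked on this step itself: 40.9 kcal/mol from the rule, 41.9 kcal/mol from the calculation, a distance of 1.0 kcal/mol, outside the margin.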